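Let us put the reaction on the board: `c1cccc([C@@H](CC(=O)Nc2ccccn2)NC(=O)c2cn(c3ncccc3c2=O)C[C:4]#[CH:7])c1.C1C(CCCC1)[N:2]=[N+:5]=[N-:3]>>O=c1c2c(n(cc1C(=O)N[C@@H](c1ccccc1)CC(=O)Nc1ccccn1)C[c:4]1[n:3][n:5][n:2]([cH:7]1)C1CCCCC1)nccc2`. We begin with the groups on the reacting atoms. On the substrate, C7 is the terminal alkyne carbon and carries one hydrogen. C4, its alkyne partner, carries a methylene group, and that methylene is bonded to a ring nitrogen of a fused bicyclic core. The amide side chain, with its phenyl and pyridine rings, hangs on another carbon of that core. On the cyclohexyl azide, N2 bears the cyclohexyl ring, N5 is the central nitrogen with the formal positive charge, and N3 is the terminal nitrogen with the formal negative charge.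

Read left to right, the step is a cycloaddition of an azide to a terminal alkyne that gives the 1,4-triazole. The product holds a new five-membered ring. In the drawing of the product, C7 is bonded to N2 and C4 is bonded to N3, while C7 keeps its hydrogen and C4 keeps its methylene group. The new bonds are C7-N2 and C4-N3, and no bond breaks as drawn. The source of both geometries and energies is OrbMol v2, which is a neural network potential. The potential approximates ωB97M-V with def2-TZVPD. A small network trained on related steps at the potential's target DFT level corrected geometries and energies alike.

That leaves us with some open questions. How close do C7 and N2 come at the saddle point, and how close do C4 and N3 come? C4-N3 at the saddle point, 2.19 Å, is longer than C7-N2, 2.08 Å. Beside that picture we place C7-N2 at 1.35 Å at the product end of the path and C4-N3 at 1.36 Å at the product end.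

Now we want to compare the bonds themselves. For what comes next, GFN2-xTB gave the Wiberg bond orders and the charges. What do the two new bonds look like in these terms? The computation shows a C7-N2 bond order of 0.28 in the transition state and a C4-N3 bond order of 0.25. And what of the alkyne bond C7-C4 and the two azide bonds N2-N5 and N5-N3? Here the same structure has a C7-C4 bond order of 2.58, an N2-N5 bond order of 1.48 and an N5-N3 bond order of 2.10.

Which partner gives electrons? In the calculation, the cyclohexyl azide has given up electron density at the saddle point, and the substrate has taken up electron density at the transition state.

We are left with the energies: what is the barrier, and where does the step finish? For these, gas-phase electronic energy is meant, counted from the complex of both partners. The computation finds a barrier that comes to 25.4 kcal/mol. For the step as a whole we have an energy of reaction of -70.4 kcal/mol, between the path's two minima. The barrier is counted from a single conformer and arrangement of the partners, and a lower one is not ruled out.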